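`COC(=O)C[S@:3](=O)[O:6][CH2:9][C:2]#[CH:8]`

The sulfur atom S3 of the starting sulfinate carries three groups: an oxo oxygen, a methylene that links it to the methyl ester group, and the oxygen O6. O6 leads on to C9, a methylene, and C9 is bonded to C2, which shares a triple bond with the terminal carbon C8, the carbon bearing one hydrogen. The step as drawn is `COC(=O)C[S@:3](=O)[O:6][CH2:9][C:2]#[CH:8]>>COC(=O)C[S@@:3](=O)([CH:8]=[C:2]=[CH2:9])=[O:6]`. On the right, S3 holds the oxo oxygen and the methylene of the ester arm as before, and the three carbons C8, C2 and C9 now form a chain of two double bonds ending in a methylene. The new bond C8-S3 forms and C9-O6 breaks in the same step. O6-S3 rises to a double bond, C2-C9 gains double-bond character, and C8-C2 is drawn as a double bond on the right. At the transition state the reacting atoms form a ring of five atoms. The step drawn here, read from left to right, is a [2,3] rearrangement of a propargyl sulfinate to an allenyl sulfone.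

How high is the climb from the reactant to this saddle point? Does that height stay put when the kind of energy changes? Does the standard state move it? And where does the step lead?

One saddle point can be quoted in several kinds of energy, each correct for what it counts, and the convention has to be stated. The setting, unless another is named: electronic energy, ωB97M-V/def2-TZVP//B3LYP-D3(BJ)/def2-SVP, the gas phase, with a barrier measured from the reactant at its lowest located minimum. The starting figure for this step is a 30.9 kcal/mol barrier at ωB97M-V/def2-TZVP//B3LYP-D3(BJ)/def2-SVP in the gas phase, in electronic energy, above the reactant at its lowest located minimum. The vibrational zero-point term comes next, and the saddle point then stands at a 30.3 kcal/mol barrier at ωB97M-V/def2-TZVP//B3LYP-D3(BJ)/def2-SVP in the gas phase, in electronic energy with zero-point energy, above the reactant at its lowest located minimum. At B3LYP-D3(BJ)/def2-SVP in the gas phase, electronic energy with zero-point energy in place of electronic energy moves the barrier, counted from the reactant at its lowest located minimum, by 0.6 kcal/mol: the two values count as about the same.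

The enthalpy of activation is the difference in enthalpy between the saddle point and the reactant, with zero-point and thermal vibrational terms included. For this step the calculation arrives at a 29.7 kcal/mol barrier at ωB97M-V/def2-TZVP//B3LYP-D3(BJ)/def2-SVP in the gas phase, in enthalpy, above the reactant at its lowest located minimum. At B3LYP-D3(BJ)/def2-SVP in the gas phase, enthalpy in place of electronic energy lowers the barrier, counted from the reactant at its lowest located minimum, by 1.2 kcal/mol.

Free energy is the next kind, and its entry is a 30.8 kcal/mol barrier at ωB97M-V/def2-TZVP//B3LYP-D3(BJ)/def2-SVP in the gas phase, in free energy (harmonic, 1 atm), above the reactant at its lowest located minimum. A separate treatment of the low modes yields a 30.8 kcal/mol barrier at ωB97M-V/def2-TZVP//B3LYP-D3(BJ)/def2-SVP in the gas phase, in free energy (low modes after Grimme, 1 atm), above the reactant at its lowest located minimum. Changing the standard state yields a 30.8 kcal/mol barrier at ωB97M-V/def2-TZVP//B3LYP-D3(BJ)/def2-SVP in the gas phase, in free energy (harmonic, 1 M), above the reactant at its lowest located minimum. With both changes in place, the entry is a 30.8 kcal/mol barrier at ωB97M-V/def2-TZVP//B3LYP-D3(BJ)/def2-SVP in the gas phase, in free energy (low modes after Grimme, 1 M), above the reactant at its lowest located minimum.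

The step has a reaction energy of -14.1 kcal/mol at ωB97M-V/def2-TZVP//B3LYP-D3(BJ)/def2-SVP in the gas phase, in electronic energy, between the minima at the two ends of the path. It also has a reaction energy of -1.9 kcal/mol at B3LYP-D3(BJ)/def2-SVP in the gas phase, in electronic energy, between the minima at the two ends of the path.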